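Which bonds change in this step, and what does its barrier come to in two kinds of calculation on one set of geometries, and what should I allow for on the next step of its class?

Start with the drawing and with what sits at each reacting atom: `COC[C:2](C)=[CH2:3].C[C:1](=[O:4])[O:10][OH:6]>>COC[C@:2]1(C)[CH2:3][O:6]1.C[C:1]([OH:4])=[O:10]`.

As drawn, from left to right, this step is an epoxidation of an alkene by a peracid (the Prilezhaev reaction).

Take the alkene, `[CH2:3]=[C:2](C)COC`. Its double bond joins C2 to C3. C3 is a terminal methylene carbon with two hydrogens and no other group. C2 carries a methyl group and a methoxymethyl group, whose ether oxygen stands one carbon away from C2. The two ends of the double bond therefore carry different substituents.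

Now the peracid, `C[C:1](=[O:4])[O:10][OH:6]`. C1 bears a methyl group and the carbonyl oxygen O4, and a single bond joins it to O10. O10 is bonded to O6, and O6 carries the hydrogen H6. O6 is the oxygen that passes to the alkene.

Three bonds form, two break and three change their order. O6 gains two bonds to carbon: C3-O6 forms and C2-O6 forms, and C3-C2 drops to a single bond. O6 gives up both of its old partners: O6-O10 breaks and O6-H6 breaks. H6 finds a new partner in the same step: H6-O4 forms, and C1-O4 drops to a single bond. O10 stays on C1, and O10-C1 rises to a double bond.

New on the alkene side is the three-membered ring of C2, C3 and O6 in `COC[C@:2]1(C)[CH2:3][O:6]1`, where C2 still bears its methyl and methoxymethyl groups and is a stereocentre as drawn. The peracid side ends as the carboxylic acid `C[C:1](=[O:10])[OH:4]`, with O4 as its hydroxyl oxygen and O10 as its carbonyl oxygen.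

The geometries come from B3LYP-D3(BJ)/def2-SVP; the barriers, electronic energies in the gas phase, count from the separated molecules.

9.4 kcal/mol at B3LYP-D3(BJ)/def2-SVP, 11.5 kcal/mol at B3LYP-D3(BJ)/def2-TZVP: this step's barrier moves by +2.1 kcal/mol between the two.

In its class, 176 steps computed alike, the same change comes to +1.9 kcal/mol in the median and to between +0.8 kcal/mol and +3.0 kcal/mol in eight of ten: this step lies inside that span.

What to allow for on a next step of this class computed alike: 1.1 kcal/mol around the barrier at B3LYP-D3(BJ)/def2-SVP with the class's median added, as in eight of ten or more of these steps.

On this step itself 9.4 kcal/mol with the median added gives 11.3 kcal/mol, 0.2 kcal/mol from the 11.5 kcal/mol at B3LYP-D3(BJ)/def2-TZVP: within that allowance; with nothing added the two barriers lie 2.1 kcal/mol apart; this step is itself among the 176 steps counted.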